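Bonds that change in `CC(=O)N(C)[C:5]1=[C:3](C)[CH2:6][C:4](=[O:1])[CH2:2]1>>CC(=O)N(C)[C:5]([C:3](C)=[CH2:6])=[CH2:2].[C-:4]#[O+:1]`: C6-C4 and C2-C4 break. C6-C3 rises to a double bond, and C5-C2 rises to a double bond. C3-C5 drops to a single bond. C4-O1 goes from the double bond of the ketone to the triple bond drawn in carbon monoxide. Reading the left side again: a five-membered ring runs C5, C3, C6, C4, C2 and back to C5. C4 is the carbonyl carbon with O1 on it, flanked by the two methylene carbons C6 and C2. C3 carries a methyl group, and C5 carries the nitrogen with its methyl and acetyl groups. Neither of those substituents has a bond on my list of changes. On the right side C4 and O1 have left as one small molecule, and the open chain has C3 joined to C5, with a methylene end at C6 and another at C2.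

As drawn, from left to right, this step is a cheletropic loss of carbon monoxide from a cyclic ketone to a diene.

The saddle point and the minima on both sides were optimised at B3LYP-D3(BJ)/def2-SVP in the gas phase; every other level here is a single point on those structures. Open questions for this saddle point: how high does it sit above the ketone, what does the whole step cost, and how far do those two numbers differ from level to level?

Barriers are counted from the reactant at its lowest located minimum; unless something else is named they are given in electronic energy, in the gas phase, at B3LYP-D3(BJ)/def2-SVP. The calculation gives a barrier of 55.6 kcal/mol in electronic energy above the reactant at its lowest located minimum at B3LYP-D3(BJ)/def2-SVP in the gas phase. For the whole step, from the ring to the open diene plus carbon monoxide, the computed figure is a reaction energy of 31.1 kcal/mol in electronic energy between the separate, relaxed molecules of the two sides at B3LYP-D3(BJ)/def2-SVP in the gas phase.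

Next come the single points, one level at a time. Up now on those structures is a barrier of 55.3 kcal/mol in electronic energy above the reactant at its lowest located minimum at M06-2X/6-311+G(d,p)//B3LYP-D3(BJ)/def2-SVP in the gas phase. For the whole step, the same single points come to a reaction energy of 24.8 kcal/mol in electronic energy between the separate, relaxed molecules of the two sides at M06-2X/6-311+G(d,p)//B3LYP-D3(BJ)/def2-SVP in the gas phase. In electronic energy in the gas phase, the change from B3LYP-D3(BJ)/def2-SVP to M06-2X/6-311+G(d,p)//B3LYP-D3(BJ)/def2-SVP moves the barrier, counted from the reactant at its lowest located minimum, by 0.3 kcal/mol, which counts as about the same.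

One level remains on my list. Here the saddle point stands at a barrier of 64.1 kcal/mol in electronic energy above the reactant at its lowest located minimum at ωB97X-D/def2-SVP//B3LYP-D3(BJ)/def2-SVP in the gas phase. Its figure for the whole step is a reaction energy of 35.5 kcal/mol in electronic energy between the separate, relaxed molecules of the two sides at ωB97X-D/def2-SVP//B3LYP-D3(BJ)/def2-SVP in the gas phase. In electronic energy in the gas phase, the change from B3LYP-D3(BJ)/def2-SVP to ωB97X-D/def2-SVP//B3LYP-D3(BJ)/def2-SVP raises the barrier, counted from the reactant at its lowest located minimum, by 8.6 kcal/mol.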